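`[CH3:4][OH:8].Clc1cccc([N:1]=[CH2:3])c1>>[CH2:4]=[O:8].Clc1cccc([NH:1][CH3:3])c1`

`[CH3:4][OH:8].Fc1ccccc1[N:1]=[CH2:3]>>[CH2:4]=[O:8].Fc1ccccc1[NH:1][CH3:3]`

The pair shown is made of two reactions of a single class: each time, from left to right as drawn, an uncatalysed transfer of two hydrogens from an alcohol to an imine.

A single ring substituent is changed from one structure to the other: the 3-chlorophenyl member has a chlorine atom on the aryl ring attached to N1, with one ring carbon between the chlorine-bearing carbon and the carbon bonded to N1, and the 2-fluorophenyl member has a fluorine atom on the ring carbon directly adjacent to the carbon bonded to N1. In both members the left-hand side holds methanol, with H4 on C4 and H8 on O8, and the aryl imine, with N1 double-bonded to the methylene carbon C3. The right-hand side holds formaldehyde and a secondary amine, in which N1 bears the former H8 and C3 is a methyl group carrying the former H4. The new bonds are H4-C3 and H8-N1; H4-C4 and O8-H8 are gone. C4-O8 rises to a double bond, and C3-N1 drops to a single bond. On both sides the halogen stands on no atom whose bonds change and on no neighbour of one. It lies further off, separated from N1 by two ring carbons in the 2-fluorophenyl member and by three in the 3-chlorophenyl member.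

Either member's reaction energy is a difference between the separate, relaxed molecules of the two sides: right-hand side less left-hand side; reactants and products keep the structures optimised at B3LYP-D3(BJ)/def2-SVP, at whichever level their energy is computed; the reaction energies compared are electronic ones, for the gas phase; lower means more negative or less positive, and a lower member is named only where the two differ by more than 1.0 kcal/mol.

At M06-2X/def2-TZVP the 3-chlorophenyl member shows a reaction energy of -5.9 kcal/mol, the 2-fluorophenyl member one of -7.5 kcal/mol: the 2-fluorophenyl member is lower in reaction energy by 1.6 kcal/mol.

At ωB97M-V/def2-TZVP the reaction energy of the 3-chlorophenyl member is -6.9 kcal/mol and that of the 2-fluorophenyl member -8.5 kcal/mol, so that the 2-fluorophenyl member lies 1.6 kcal/mol lower.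

On paper, the 2-fluorophenyl member's reaction forwards and the 3-chlorophenyl member's backwards add up to an exchange, whose energy is the 2-fluorophenyl member's reaction energy less the 3-chlorophenyl member's.

From M06-2X/def2-TZVP to ωB97M-V/def2-TZVP, -1.0 kcal/mol is the shift of the 3-chlorophenyl member's reaction energy and -1.0 kcal/mol that of the 2-fluorophenyl member's: the difference stays at -1.6 kcal/mol, the same to the tenth.

Within the class (169 counted pairs from 157 reactions), 0.2 kcal/mol is the median size of a difference's change, 1.2 kcal/mol that of a reaction energy's shift; in eight pairs out of ten the change is 0.3 kcal/mol or less; of 119 pairs with a lower member at M06-2X/def2-TZVP, that member is still the lower at ωB97M-V/def2-TZVP in 116, the other one in none, and the call is too close in 3; this pair is one of the pairs counted for the class.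

On a further pair from this class, estimate the difference at ωB97M-V/def2-TZVP by the one at M06-2X/def2-TZVP; eight times out of ten the two lie within 0.3 kcal/mol; the lower member stays the lower in 116 of 119 pairs that can be ranked; a difference changes by 0.2 kcal/mol in the median, a reaction energy on its own shifts by 1.2 kcal/mol: at least twice as much; agreement between the two settings is counted; the accuracy of either level is a separate matter.

In this pair the difference is the same to the tenth at both settings, within the rule's 0.3 kcal/mol; the ranking is the same both times: the 2-fluorophenyl member lies lower at M06-2X/def2-TZVP and at ωB97M-V/def2-TZVP.

How often such an estimate holds was counted on some computed cases of the class; for further cases it may hold less often.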